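The forecaster thought of a double hydrogen transfer between two imines on seeing `C=NC` and `[H]/N=C\C` side by side. The labelled reaction is `C[N:1]=[CH2:4].[H]/N=[CH:9]\[CH3:6]>>C[NH:1][CH3:4].N=[C:9]=[CH2:6]`. The drawn structures fix the bookkeeping. In the reactants H6 sits on the methyl carbon C6 and H9 on the imine carbon C9 of the same molecule. In the products both hydrogens belong to the other molecule. C4-H6 forms and N1-H9 forms. C6-H6 breaks and C9-H9 breaks. The atoms N1, C4, H6, C6, C9 and H9 make up a ring of six at the transition state. The products are `CNC` and `C=C=N`.

The forecaster reasoned that a transfer of two hydrogens through such a ring should be demanding because two strong sigma bonds would be weakened at once. It reasoned that the methyl hydrogen on C6 would be only weakly activated by the neighbouring imine group. The forecaster expected the products to lie above the reactants and held that the barrier would have to exceed that difference. The forecaster judged that a cyclic transfer of this kind should be balanced, so it expected a central transition state. The new bond to C4 was expected to be still appreciably stretched at the saddle point. The breaking bond at C9 was expected to be elongated beyond its normal length.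

The geometry comes next. At the saddle point the calculation gives C4-H6 at 1.46 Å and N1-H9 at 1.15 Å and C6-H6 at 1.33 Å and C9-H9 at 1.54 Å at the transition state. For the two breaking bonds, C6-H6 at the transition state, 1.33 Å, is shorter than C9-H9, 1.54 Å. To put the four bonds on one scale, by bond order is meant the Wiberg bond order in the IAO basis, by charge the IAO charge, at B3LYP-D3(BJ)/def2-SVP on the data set's geometries. On how far each forming bond has come: C4-H6 has made 43% of its change in bond order at the transition state, and N1-H9 has made 70% of its change in bond order. On the breaking bonds: C6-H6 has made 43% of its change in bond order, and C9-H9 has made 71% of its change in bond order. Comparing the hydrogen bound for nitrogen with the one bound for carbon, N1-H9 is further along than C4-H6 at the transition state, and at the transition state, C6-H6 is less advanced than C9-H9. Over the whole set, on average the four forming and breaking bonds stand at 57% of their change in bond order at the transition state, and the calculation gives a synchronicity of 0.84 at the transition state. The two remaining bonds of the ring appear as C6-C9 with a bond order of 1.31 at the transition state and C4-N1 with a bond order of 1.31. The calculated charges show H9 with a charge of 0.20 e and H6 with a charge of 0.12 e.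

The energies need a convention: barriers are counted from the separate reactants, each as the data set optimised it on its own; unless something else is named they are given in electronic energy, in the gas phase, at B3LYP-D3/TZVP. The energies are the RGD1 data set's own, at B3LYP-D3/TZVP; the set assigned the saddle point to this reaction with a trained classifier and reports no path followed from it at a DFT level; bond orders and charges are ours, at B3LYP-D3(BJ)/def2-SVP on the data set's geometries. For the forward direction the calculation gives a barrier of 60.3 kcal/mol in electronic energy at B3LYP-D3/TZVP in the gas phase (above the separate reactants, each as the data set optimised it on its own). Between the two sides it gives a reaction energy of 8.9 kcal/mol in electronic energy at B3LYP-D3/TZVP in the gas phase (between the molecules of the two sides, each as the data set optimised it on its own). For the back reaction it gives a 51.5 kcal/mol reverse barrier in electronic energy at B3LYP-D3/TZVP in the gas phase (above the separate products, each as the data set optimised it on its own).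

The guesses can now be taken one by one. On the height of the barrier, the blind forecast of 42.0 kcal/mol for the barrier in electronic energy at B3LYP-D3/TZVP in the gas phase (above the separate reactants, each as the data set optimised it on its own) came out 18.3 kcal/mol too low. On the position of the saddle point, the blind forecast that the transition state would be central holds: the transition state is central. On the forming bond to carbon, the blind forecast of 1.40 Å for C4-H6 at the transition state came out 0.06 Å too short, which counts as a hit. On the breaking bond at the imine carbon, the forecast of 1.36 Å for C9-H9 came out 0.18 Å too short.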